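`c1[cH:7][cH:10][cH:1][c:5]([O:3][CH2:11][CH:4]=[CH2:2])[c:8]1C1OCCO1`

Let us begin at the board with what is drawn. A benzene ring carries two neighbouring substituents: the dioxolane ring sits on C8, and an allyl chain sits on C5 through O3. The chain runs from O3 through C11 and C4 to the terminal carbon C2. On the other side of C5 stands C1, which carries only a hydrogen. Here is the step we want to think through: `c1[cH:7][cH:10][cH:1][c:5]([O:3][CH2:11][CH:4]=[CH2:2])[c:8]1C1OCCO1>>C1=[C:8](C2OCCO2)[C:5](=[O:3])[C@@H:1]([CH2:2][CH:4]=[CH2:11])[CH:10]=[CH:7]1`.

The step drawn here, read from left to right, is a Claisen-type [3,3]-sigmatropic rearrangement of an allyl vinyl or allyl aryl ether, sulfide or amine.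

Reading across the arrow, we see that C1-C2 forms and O3-C11 breaks. C5-O3 rises to a double bond, C11-C4 rises to a double bond, and C4-C2 drops to a single bond. The ring of the product is no longer a benzene ring, and C1 now holds a hydrogen and the allyl chain. At the saddle point six atoms form a ring, in a chair.

What would we anticipate from these structures alone? The forecaster reasoned that the barrier should exceed that of an allyl vinyl ether, because the benzene ring must be given up at the transition state. The forecaster argued that the new carbonyl and the diene should partly compensate for that loss. It also reasoned, mistakenly, that the new carbon-carbon bond should be stronger than the carbon-oxygen bond that breaks; such a carbon-carbon bond is in fact the weaker of the two. The forecaster concluded that the product should lie above the reactant.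

Now we need a height for the climb. Unless something else is named, an energy here is an electronic energy at ωB97M-V/def2-TZVP on geometries from B3LYP-D3(BJ)/def2-SVP in the gas phase and a barrier is counted from the reactant at its lowest located minimum. The calculation gives a barrier of 37.2 kcal/mol at ωB97M-V/def2-TZVP//B3LYP-D3(BJ)/def2-SVP in the gas phase, in electronic energy, above the reactant at its lowest located minimum. On the height of the saddle point, the blind forecast of 33.0 kcal/mol for the barrier in electronic energy above the reactant at its lowest located minimum at ωB97M-V/def2-TZVP//B3LYP-D3(BJ)/def2-SVP in the gas phase was 4.2 kcal/mol too low.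

We can also begin the count at the minimum at the reactant end of the path, a starting point of its own. That zero yields a barrier of 36.4 kcal/mol at ωB97M-V/def2-TZVP//B3LYP-D3(BJ)/def2-SVP in the gas phase, in electronic energy, above the minimum at the reactant end of the path.

Next we keep the geometries and change the method. One set of structures, the saddle point and the minima on both sides as optimised at B3LYP-D3(BJ)/def2-SVP, gives a barrier in electronic energy above the reactant at its lowest located minimum in the gas phase of 29.7 kcal/mol at B3LYP-D3(BJ)/def2-SVP, 29.0 kcal/mol at B3LYP-D3(BJ)/def2-TZVP, 37.5 kcal/mol at M06-2X/6-31G(d), 37.3 kcal/mol at ωB97X-D/def2-TZVP and 37.2 kcal/mol at ωB97M-V/def2-TZVP. We take the shifts one at a time. From B3LYP-D3(BJ)/def2-SVP to B3LYP-D3(BJ)/def2-TZVP//B3LYP-D3(BJ)/def2-SVP the barrier, counted from the reactant at its lowest located minimum, moves by 0.7 kcal/mol: the two values count as about the same; both barriers are in electronic energy in the gas phase. From B3LYP-D3(BJ)/def2-SVP to M06-2X/6-31G(d)//B3LYP-D3(BJ)/def2-SVP the barrier, counted from the reactant at its lowest located minimum, rises by 7.8 kcal/mol; both barriers are in electronic energy in the gas phase. From B3LYP-D3(BJ)/def2-SVP to ωB97X-D/def2-TZVP//B3LYP-D3(BJ)/def2-SVP the barrier, counted from the reactant at its lowest located minimum, rises by 7.6 kcal/mol; both barriers are in electronic energy in the gas phase.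

Two last pairs of comparisons close our look at the barrier. The barrier, counted from the reactant at its lowest located minimum, moves by 0.2 kcal/mol on the way from the gas phase into a conductor-like polarizable continuum model of toluene, at B3LYP-D3(BJ)/def2-SVP, in electronic energy: the two values count as about the same. The barrier, counted from the reactant at its lowest located minimum, moves by 0.1 kcal/mol on the way from the gas phase into the SMD (solvation model based on density) continuum model of toluene, at B3LYP-D3(BJ)/def2-SVP, in electronic energy: the two values count as about the same. The second pair comes next. The barrier, counted from the reactant at its lowest located minimum, moves by 0.5 kcal/mol on the way from the gas phase into a conductor-like polarizable continuum model of acetonitrile, at B3LYP-D3(BJ)/def2-SVP, in electronic energy: the two values count as about the same. The barrier, counted from the reactant at its lowest located minimum, moves by 0.0 kcal/mol on the way from the gas phase into the SMD (solvation model based on density) continuum model of acetonitrile, at B3LYP-D3(BJ)/def2-SVP, in electronic energy: the two values count as about the same.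

Now we turn to where the step leads. The path shows a 9.9 kcal/mol reaction energy at B3LYP-D3(BJ)/def2-SVP in the gas phase, in electronic energy, between the minima at the two ends of the path. It also shows an 8.6 kcal/mol reaction energy at ωB97M-V/def2-TZVP//B3LYP-D3(BJ)/def2-SVP in the gas phase, in electronic energy, between the minima at the two ends of the path. The step carries a 7.7 kcal/mol reaction energy at ωB97M-V/def2-TZVP//B3LYP-D3(BJ)/def2-SVP in the gas phase, in electronic energy, between the reactant and the product, each at its lowest located minimum. The blind forecast of 7.0 kcal/mol for the reaction energy in electronic energy between the reactant and the product, each at its lowest located minimum at ωB97M-V/def2-TZVP//B3LYP-D3(BJ)/def2-SVP in the gas phase was 0.7 kcal/mol too low, which counts as a hit.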